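Notes to self on the epoxidation step `CC(C)C[CH:1]=[CH2:2].C[C:5](=[O:6])[O:10][OH:8]>>CC(C)C[C@H:1]1[CH2:2][O:8]1.C[C:5]([OH:6])=[O:10]`. Start with the bookkeeping of bonds. C2-O8 forms and C1-O8 forms, so O8 ends up bridging the two alkene carbons and a three-membered ring closes in `CC(C)C[C@H:1]1[CH2:2][O:8]1`. H8-O6 forms on the acid side. O8-H8 breaks and O8-O10 breaks, which frees O8 from the peracid `C[C:5](=[O:6])[O:10][OH:8]` altogether. C2-C1 drops to a single bond. Within the acid fragment the drawn double bond swaps ends: O10-C5 rises to a double bond, C5-O6 drops to a single bond, and what leaves is `CC(=O)O`. The alkene `[CH2:2]=[CH:1]CC(C)C` keeps its isobutyl group on C1 untouched.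

Everything above belongs to one saddle point. The thing I keep tripping over is that people quote "the barrier" of such a step as if it were one number. The questions for these notes: how high is the climb, from which starting point is it counted, and what does the same geometry give when the energy is evaluated with another functional?

Convention before any energy: the level is ωB97M-V/def2-TZVP//B3LYP-D3(BJ)/def2-SVP in the gas phase and the energies are given in electronic energy, unless something else is named; a barrier is counted from the separated molecules.

With that convention, the saddle point has a barrier in electronic energy above the separated molecules at ωB97M-V/def2-TZVP//B3LYP-D3(BJ)/def2-SVP in the gas phase that comes to 23.8 kcal/mol.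

Next, the starting point of the count. What comes out when the two reactants are already paired up? For the same saddle point the calculation gives a barrier in electronic energy above the complex of the two partners at ωB97M-V/def2-TZVP//B3LYP-D3(BJ)/def2-SVP in the gas phase that comes to 27.9 kcal/mol. Note for later: always write down which starting point is meant.

How do the two starting points lie at the geometry's own level? There, counted from the complex of the two partners the barrier in electronic energy at B3LYP-D3(BJ)/def2-SVP in the gas phase is 6.1 kcal/mol higher than counted from the separated molecules. The depth of the complex is no sharp number here: in a double-zeta basis close partners borrow each other's basis functions, and that lowers both the complex and the transition state by a few kcal/mol against the separated molecules.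

Now the levels, all on the same geometries. Side by side, on the geometries optimised at B3LYP-D3(BJ)/def2-SVP, the saddle point's and those of the minima on both sides, the barrier in electronic energy above the separated molecules in the gas phase comes to 13.1 kcal/mol at B3LYP-D3(BJ)/def2-SVP, 14.7 kcal/mol at B3LYP/6-31G(d), 25.9 kcal/mol at M06-2X/6-31G(d), 23.5 kcal/mol at ωB97X-D/def2-TZVP and 23.8 kcal/mol at ωB97M-V/def2-TZVP. Each shift is taken against the level that made the geometries. For the first of the other levels, set against B3LYP-D3(BJ)/def2-SVP, B3LYP/6-31G(d)//B3LYP-D3(BJ)/def2-SVP raises the barrier, counted from the separated molecules, by 1.6 kcal/mol, both in electronic energy in the gas phase. For the next functional, set against B3LYP-D3(BJ)/def2-SVP, M06-2X/6-31G(d)//B3LYP-D3(BJ)/def2-SVP raises the barrier, counted from the separated molecules, by 12.8 kcal/mol, both in electronic energy in the gas phase. And for the one after that, set against B3LYP-D3(BJ)/def2-SVP, ωB97X-D/def2-TZVP//B3LYP-D3(BJ)/def2-SVP raises the barrier, counted from the separated molecules, by 10.4 kcal/mol, both in electronic energy in the gas phase.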